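Question: in the step `O=[C:4]1[CH2:2][C:6](c2ccncc2)=[C:1](Cl)[CH2:7][O:9]1>>O=[C:4]=[O:9].Cl[C:1]([C:6](c1ccncc1)=[CH2:2])=[CH2:7]`, which bonds are gone on the product side, which are new, and what sits at the reacting atoms?

In the reactant `O=[C:4]1[CH2:2][C:6](c2ccncc2)=[C:1](Cl)[CH2:7][O:9]1`, a six-membered ring, C4 is the carbonyl carbon of a cyclic ester, C2 and C7 are methylene groups, C6 carries a pyridine ring joined through the carbon across from its nitrogen, and C1 carries a chlorine atom. As drawn, from left to right, this step is a retro-hetero-Diels-Alder loss of carbon dioxide from a 3,6-dihydro-2-pyranone to a diene.

The product side holds two molecules: carbon dioxide, `O=[C:4]=[O:9]`, and the diene `[CH2:7]=[C:1](Cl)[C:6](=[CH2:2])c1ccncc1`. Two bonds break: C2-C4, between a methylene carbon and the carbonyl carbon, and C7-O9, between the other methylene carbon and the ring oxygen. No pair of atoms is joined on the product side that stands unjoined in the reactant. Carbon dioxide is built from C4, O9 and the carbonyl oxygen, and O9-C4 rises to a double bond. In the diene, C2-C6 rises to a double bond at the carbon with the pyridine ring, and C1-C7 rises to a double bond at the carbon with the chlorine. C6-C1 drops to a single bond, the middle bond of the diene.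

A reaction energy here is the product side's energy less the reactant side's, taken between the separate, relaxed molecules of the two sides; energies, geometries and harmonic frequencies alike come from B3LYP-D3(BJ)/def2-SVP, gas phase; the class is one in which one molecule becomes two. This step's reaction energy is 2.9 kcal/mol in electronic energy and -0.9 kcal/mol with zero-point energy: a correction of -3.8 kcal/mol. The correction is a change in zero-point energy, the energy that every vibration keeps even at absolute zero: two molecules made from one have fewer vibrations together than the one had. Over 8,144 computed steps of every class in which one molecule becomes two (up to 24 non-hydrogen atoms), the corrections have their median at -3.8 kcal/mol; -5.0 kcal/mol to -2.4 kcal/mol holds four in five; so a step of no known class is estimated by its electronic reaction energy less 3.8 kcal/mol, with 1.4 kcal/mol as the margin. Among 492 counted steps of this class the median correction is -3.6 kcal/mol; -3.9 kcal/mol to -3.3 kcal/mol holds four in five; the step told here stands inside that range. The class's rule gives a further step's reaction energy with zero-point energy as its electronic reaction energy less 3.6 kcal/mol, give or take 0.3 kcal/mol, that range's farthest reach from its median; a margin here is on the correction alone, not on the reaction energy's own accuracy. For this step the coarser estimate, -0.9 kcal/mol, meets the computed value to the tenth. The class's rule, worked likewise: 2.9 kcal/mol less 3.6 kcal/mol gives -0.7 kcal/mol, 0.2 kcal/mol from the computed -0.9 kcal/mol, inside the class's margin of 0.3 kcal/mol; of the two the rule by the count of molecules lands nearer.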